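`N/[CH:2]=[CH:7]/[N:3](N)[CH:4]=O`

Notes to self on the formyl shift. The ring in which the bonds change has four atoms at the saddle point: C4, C2, C7 and N3. Here is the labelled reaction, so I can find the atoms again: `N/[CH:2]=[CH:7]/[N:3](N)[CH:4]=O>>N[CH:2]([CH:4]=O)/[CH:7]=[N:3]/N`.

Reading the reactant `N/[CH:2]=[CH:7]/[N:3](N)[CH:4]=O` as drawn: N3 carries the formyl carbon C4 and an amino group, and it is attached to C7. C7 is double-bonded to C2, and C2 bears the other amino group. In the product `N/[N:3]=[CH:7]/[CH:2](N)[CH:4]=O` the formyl group sits on C2.

What has to happen, then. C4-C2 forms. N3-C4 breaks. C7-C2 drops to a single bond. N3-C7 rises to a double bond. The formyl carbon leaves the nitrogen and lands on the carbon two atoms along, and the double bond moves over by one position.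

The saddle point and the minima on both sides of it were optimised at B3LYP-D3(BJ)/def2-SVP; every other level below is a single point on those structures.

Questions to keep open while reading on. How high is the barrier for this step? How far does that number depend on the level named next to it? What does the dispersion term do to it?

Convention before any energy: barriers are counted from the minimum at the reactant end of the path; unless something else is named they are given in electronic energy, in the gas phase, at B3LYP-D3(BJ)/def2-SVP.

Shifts before absolute values, starting with the dispersion term: at B3LYP-D3(BJ)/def2-SVP, in electronic energy, the D3(BJ) dispersion term moves the barrier, counted from the minimum at the reactant end of the path, by 0.3 kcal/mol, which counts as about the same. Next, the second level in my order: in electronic energy in the gas phase, the change from B3LYP-D3(BJ)/def2-SVP to M06-2X/def2-TZVP//B3LYP-D3(BJ)/def2-SVP raises the barrier, counted from the minimum at the reactant end of the path, by 2.7 kcal/mol. For the remaining one, in electronic energy in the gas phase, the change from B3LYP-D3(BJ)/def2-SVP to ωB97M-V/def2-TZVP//B3LYP-D3(BJ)/def2-SVP raises the barrier, counted from the minimum at the reactant end of the path, by 2.9 kcal/mol.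

Now the barriers themselves, same order of levels. As computed, the barrier in electronic energy above the minimum at the reactant end of the path in the gas phase, always with the saddle point and the minima on both sides as optimised at B3LYP-D3(BJ)/def2-SVP, comes to 68.6 kcal/mol at B3LYP-D3(BJ)/def2-SVP, 68.9 kcal/mol at B3LYP/def2-SVP, 71.2 kcal/mol at M06-2X/def2-TZVP and 71.5 kcal/mol at ωB97M-V/def2-TZVP.

Reaction energies get their own paragraph. At the geometry's own level the step has a reaction energy of 11.0 kcal/mol in electronic energy between the minima at the two ends of the path at B3LYP-D3(BJ)/def2-SVP in the gas phase. With the dispersion term left off I get a reaction energy of 11.2 kcal/mol in electronic energy between the minima at the two ends of the path at B3LYP/def2-SVP//B3LYP-D3(BJ)/def2-SVP in the gas phase. The next single point yields a reaction energy of 9.7 kcal/mol in electronic energy between the minima at the two ends of the path at M06-2X/def2-TZVP//B3LYP-D3(BJ)/def2-SVP in the gas phase. The final entry is a reaction energy of 8.2 kcal/mol in electronic energy between the minima at the two ends of the path at ωB97M-V/def2-TZVP//B3LYP-D3(BJ)/def2-SVP in the gas phase.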